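In the carbodiimide `C[N:5]=[C:6]=NCc1ccccc1`, C6 is the central carbon of two cumulated double bonds: one joins it to N5, which bears a methyl group, and the other joins it to an unlabelled nitrogen, which bears a benzyl group. C6 carries no hydrogen and no carbon substituent. In the acid `C[C:9](=[O:4])[OH:1]`, C9 bears a methyl group, a doubly bonded O4 and a singly bonded O1, and O1 carries H1. The product side is the single molecule `C[NH:5]/[C:6](=N/Cc1ccccc1)[O:4][C:9](C)=[O:1]`. The step drawn here, read from left to right, is an addition of a carboxylic acid to a carbodiimide over a ring of six, giving the O-acylisourea. N5-H1 and C6-O4 are new bonds on the product side, and O1-H1 is lost: H1 passes from O1 to N5. The oxygen bonded to C6 is O4, the carbonyl oxygen of the acid; the hydroxyl oxygen O1 has no bond to C6. O4-C9 drops to a single bond and C9-O1 rises to a double bond, which makes O1 the carbonyl oxygen of the acetyl group in the product. O4 stands between C9 and C6 as a bridging oxygen. N5-C6 drops to a single bond, and N5 in the product bears the methyl group, the former H1 and C6. The three neighbours of C6 in the product are N5, O4 and the nitrogen with the benzyl group, the last of these joined by a double bond. All energies are electronic energies in the gas phase; by reaction energy is meant the difference between the separate, relaxed molecules of the two sides; only the level of the energy changes: the geometries are those of B3LYP-D3(BJ)/def2-SVP. From B3LYP-D3(BJ)/def2-SVP to B3LYP-D3(BJ)/def2-TZVP this step's reaction energy goes from -23.0 kcal/mol to -15.8 kcal/mol, a shift of +7.2 kcal/mol. For this class (49 counted steps), the same change of level shifts the reaction energy by +6.5 kcal/mol in the median, by +6.1 kcal/mol to +7.3 kcal/mol in eight of ten; this step is among those counted and lies inside that span. With a further step of this class in hand, add 6.5 kcal/mol to its reaction energy at B3LYP-D3(BJ)/def2-SVP to estimate the one at B3LYP-D3(BJ)/def2-TZVP, with a margin of 0.8 kcal/mol (how far the span above reaches from its median); such a margin covers the move from one level to the other and says nothing of the error left at the second. Worked on this step, -23.0 kcal/mol plus 6.5 kcal/mol makes -16.5 kcal/mol; at B3LYP-D3(BJ)/def2-TZVP the calculation gives -15.8 kcal/mol, a gap of 0.7 kcal/mol, inside the margin.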